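Which bonds are lost and which are new when the ring of this step gives up sulfur dioxide?

In the reaction as drawn, `C[C:1]1=[CH:3][CH:2]=[C:9](C=O)[CH2:7][S:4](=O)(=O)[CH2:6]1>>C[C:1](/[CH:3]=[CH:2]\[C:9](C=O)=[CH2:7])=[CH2:6].O=[S:4]=O`, the sulfonyl sulfur S4 is bonded to the two methylene carbons C6 and C7; C6 is attached to C1, which carries a methyl group, and C7 is attached to C9, which carries a formyl group.

The step drawn here, read from left to right, is a cheletropic loss of sulfur dioxide from a 2,7-dihydrothiepine 1,1-dioxide to a hexa-1,3,5-triene whose middle double bond is cis along the chain.

The reactant `C[C:1]1=[CH:3][CH:2]=[C:9](C=O)[CH2:7][S:4](=O)(=O)[CH2:6]1` is a seven-membered ring of six carbons and one sulfur. Its two carbon-carbon double bonds, C3-C1 and C9-C2, are linked through the single bond C2-C3.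

The product side holds two molecules. One is the open chain `[CH2:6]=[C:1](C)/[CH:3]=[CH:2]\[C:9](=[CH2:7])C=O`, whose six chain carbons run in the order C6, C1, C3, C2, C9, C7. The other is `O=[S:4]=O`, which holds S4 and its two oxygens.

Two bonds break, C7-S4 and C6-S4, and S4 ends up bonded to oxygen alone. No pair of atoms that stands apart in the reactant is bonded on the product side. C7-C9 rises to a double bond, and C1-C6 rises to a double bond; C6 and C7 become the two methylene ends of the chain. C2-C3 rises to a double bond. C9-C2 drops to a single bond, and C3-C1 drops to a single bond. The carbon skeleton carries two carbon-carbon double bonds in the ring and three in the chain.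

Everything here is at B3LYP-D3(BJ)/def2-SVP in the gas phase, the geometries and harmonic frequencies too; the class is one in which one molecule becomes two; both reaction energies are differences between the separate, relaxed molecules of the two sides, product side less reactant side; free energies are for ideal gases at 298.15 K, each species at 1 atm. This step's reaction energy is 21.9 kcal/mol in electronic energy and 3.9 kcal/mol in free energy: a correction of -18.0 kcal/mol. By itself the entropy term is -15.2 kcal/mol: each of the two products has translation and rotation of its own, where the one reactant had a single share; the rest of the correction, -2.8 kcal/mol, is zero-point energy and thermal enthalpy. Over 8,144 computed steps of every class in which one molecule becomes two (up to 24 non-hydrogen atoms), the corrections centre on a median of -15.1 kcal/mol, with four in five between -17.1 kcal/mol and -13.3 kcal/mol; a step of an unknown class can go by this: take 15.1 kcal/mol off its electronic reaction energy, give or take 2.0 kcal/mol. The margin is too narrow for some kinds of splitting, though, which take off about 18 kcal/mol. Narrowed to this class (137 counted steps) the median correction is -18.0 kcal/mol and four in five fall between -18.7 kcal/mol and -17.6 kcal/mol; this step's own correction lies inside that range. The reaction energy in free energy of a further step of this class is estimated by its electronic reaction energy less 18.0 kcal/mol, the margin being 0.7 kcal/mol, as far as that range reaches from the median; both margins are on the correction between the two kinds of energy, neither on the level's own error. For this step the coarser estimate is 6.8 kcal/mol, the computed value 3.9 kcal/mol: 2.9 kcal/mol away, outside the coarser rule's margin of 2.0 kcal/mol. The class's rule on this step: 21.9 kcal/mol less 18.0 kcal/mol gives 3.9 kcal/mol, which is the computed value to the tenth; on this step the class's rule is the closer of the two.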